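The bonds to be broken in `O=[N+]([O-])c1ccc([C:1]2=[CH:5][C@H:6]3O[C@@H:8]2[CH:4]=[CH:9]3)cc1>>O=[N+]([O-])c1ccc(-[c:1]2[cH:5][cH:6]o[cH:8]2)cc1.[CH:9]#[CH:4]` are C6-C9 and C8-C4, and no pair of atoms that stands apart on the left is joined by a new bond on the right. As drawn, from left to right, this step is a retro-Diels-Alder loss of an alkyne from a 7-oxanorbornadiene to a furan. The reactant is a bicyclic ether: a six-membered carbon ring with two double bonds, spanned by a single oxygen atom. Read round that ring, the carbons are C1, C5, C6, C9, C4 and C8. The bridging oxygen is bonded to C6 and C8, and each of these two carbons carries one hydrogen. They are also the two stereocentres of the drawing, whereas neither product carries a stereo mark. C1 bears a nitrophenyl group, with the nitro group para to the ring carbon attached to C1, and it has no hydrogen. C5, C9 and C4 each carry one hydrogen. In the reactant, the double bonds are C1-C5 and C4-C9. The product side holds two molecules. One is a furan with a nitrophenyl group, a five-membered ring of one oxygen and four carbons. Its ring runs from the oxygen through C6, C5 and C1 to C8 and back to the oxygen, which places the nitrophenyl group on a carbon one atom removed from the carbon next to the oxygen. The other is acetylene, built from C9 and C4 with one hydrogen on each. C6-C5 rises to a double bond. C1-C8 rises to a double bond. C5-C1 drops to a single bond. C4-C9 rises to a triple bond. By reaction energy is meant the difference between the separate, relaxed molecules of the two sides; the comparison is of electronic energies in the gas phase; both levels are run on one set of geometries, from B3LYP-D3(BJ)/def2-SVP. For this step the calculation gives a reaction energy of 9.5 kcal/mol at B3LYP/def2-SVP and of 15.1 kcal/mol at B3LYP-D3(BJ)/def2-SVP: the reaction energy shifts by +5.6 kcal/mol. Among the 242 steps counted for this class, the shift has a median of +7.0 kcal/mol, eight of ten from +5.5 kcal/mol to +10.2 kcal/mol; this step is among those counted and lies inside that span. As to a further step of the class, add 7.0 kcal/mol to its reaction energy at B3LYP/def2-SVP to estimate the one at B3LYP-D3(BJ)/def2-SVP, give or take 3.2 kcal/mol, that span's farthest reach from its median; such a margin covers the move from one level to the other and says nothing of the error left at the second. Worked on this step, 9.5 kcal/mol plus 7.0 kcal/mol makes 16.5 kcal/mol, against 15.1 kcal/mol at B3LYP-D3(BJ)/def2-SVP, 1.4 kcal/mol away, inside the margin.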